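`C[Si](C)(C)C[C:5](/[CH:8]=[CH:3]\[CH:1]=[CH2:6])=[CH2:9]>>C[Si](C)(C)C[C:5]1=[CH:8][CH:3]=[CH:1][CH2:6][CH2:9]1`

`OC[C:5](/[CH:8]=[CH:3]\[CH:1]=[CH2:6])=[CH2:9]>>OC[C:5]1=[CH:8][CH:3]=[CH:1][CH2:6][CH2:9]1`

Each of the two reactions drawn here, read from left to right, is a 6 pi electrocyclic ring closure.

Same in both, the (trimethylsilyl)methyl member and the hydroxymethyl member: a six-carbon chain running C9, C5, C8, C3, C1, C6, with three conjugated double bonds drawn at C5-C9, C3-C8 and C6-C1. Its two methylene ends are C6 and C9. Those two ends join, so C6-C9 forms, and that is the one new bond in the drawing. Nothing breaks outright, and the chain stays in one piece. C5-C9, C3-C8 and C6-C1 each drop to a single bond; C1-C3 and C8-C5 each rise to a double bond.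

The one change is the group on C5. In the (trimethylsilyl)methyl member it is a methylene carrying a silicon with three methyl groups. In the hydroxymethyl member it is a methylene carrying a hydroxyl group. Note where it sits: C5 is a reacting atom, bonded to C9, one end of the new bond, and to C8, and both of those bonds change order. The silicon and the oxygen are each separated from C5 by that methylene.

Each product is a six-membered carbon ring with two conjugated double bonds and the changed group as its side chain. In that ring, C5 is double-bonded to C8, and C6 and C9 are the two ring methylenes.

The numbers compared are electronic energies at B3LYP-D3(BJ)/def2-SVP; each structure is the one optimised in the gas phase, and the solvent model is laid on it by a single point; which barrier is the lower is said only for gaps over 1.0 kcal/mol; a barrier means, for both members, the height above the reactant at its lowest located minimum.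

For the (trimethylsilyl)methyl member the barrier in the gas phase is 23.4 kcal/mol, for the hydroxymethyl member it is 26.0 kcal/mol: the two lie 2.6 kcal/mol apart, and the (trimethylsilyl)methyl member has the lower barrier.

In a conductor-like polarizable continuum model of toluene the calculation gives 23.6 kcal/mol for the (trimethylsilyl)methyl member and 25.9 kcal/mol for the hydroxymethyl member; the gap is 2.3 kcal/mol, and the lower barrier is the (trimethylsilyl)methyl member's.

Set against the gas phase, the conductor-like model of toluene moves the (trimethylsilyl)methyl member's barrier by +0.2 kcal/mol and the hydroxymethyl member's by -0.1 kcal/mol; the gap between the two, counted as the hydroxymethyl member's barrier less the (trimethylsilyl)methyl member's, changes from +2.6 kcal/mol to +2.3 kcal/mol, by 0.3 kcal/mol.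

With 108 pairs of 88 reactions of this class counted, the median size of a barrier's move is 0.1 kcal/mol, that of a gap's move 0.1 kcal/mol; 0.3 kcal/mol or less holds for eight of ten gaps; where the gap is called in the gas phase, in 74 pairs, the order holds in the conductor-like model of toluene in 70, turns in none and is too close to call in 4; the count holds this pair too.

For a further pair of this class, what the gap is in the gas phase serves as the estimate in the conductor-like model of toluene, and 0.3 kcal/mol is what eight of ten keep within; a barrier by itself moves by 0.1 kcal/mol in the median, no further than a gap (0.1 kcal/mol); what is counted is how the change of medium carries through a pair, not the error of the continuum model.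

With 0.3 kcal/mol, the move of this pair's gap lies within the 0.3 kcal/mol that eight of ten keep; the pair's order holds: the (trimethylsilyl)methyl member has the lower barrier in the gas phase and in the conductor-like model of toluene.

How often such an estimate holds was counted on some computed cases of the class; for further cases it may hold less often.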